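Let us put the step on the board: `O=C1CC[N+:8](=[CH2:4])[N-:2]1.Cl[C:6]#[CH:3]>>O=C1CC[N:8]2[CH2:4][CH:3]=[C:6](Cl)[N:2]12`.

On the left, N8 carries the formal positive charge and holds the methylene end, C4, by a double bond. N8 is bonded directly to N2, which carries the formal negative charge, and the ring carbonyl carbon is the neighbour of N2. That ring has five atoms. In the alkyne, C6 bears the chlorine and C3 bears a hydrogen.

As drawn, from left to right, this step is a 1,3-dipolar cycloaddition of an azomethine imine to an alkyne.

Reading across the arrow, C4-C3 forms and N2-C6 forms. C4-N8 drops to a single bond, and C3-C6 drops from a triple to a double bond. The product has two five-membered rings sharing the nitrogen-nitrogen bond, with the chlorine on a ring carbon.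

We work from one set of structures: the saddle point and the minima on both sides were optimised at B3LYP-D3(BJ)/def2-SVP, and each other level is a single point on them. How high is the barrier at each level? How far does the number differ from one level to another? And what does each level give for the reaction energy?

The setting, unless another is named: electronic energy, B3LYP-D3(BJ)/def2-SVP, the gas phase, with a barrier measured from the separated molecules.

Our reference number is a 5.9 kcal/mol barrier in electronic energy above the separated molecules at B3LYP-D3(BJ)/def2-SVP in the gas phase. Next on the board comes a 5.0 kcal/mol barrier in electronic energy above the separated molecules at B3LYP-D3(BJ)/6-31G(d)//B3LYP-D3(BJ)/def2-SVP in the gas phase. Another basis set gives a 9.4 kcal/mol barrier in electronic energy above the separated molecules at B3LYP-D3(BJ)/def2-TZVP//B3LYP-D3(BJ)/def2-SVP in the gas phase. For another functional with its own basis set, the calculation on those geometries gives an 8.9 kcal/mol barrier in electronic energy above the separated molecules at M06-2X/6-311+G(d,p)//B3LYP-D3(BJ)/def2-SVP in the gas phase.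

Now the other end of the path, the product against the separated molecules. The reference entry is a -62.9 kcal/mol reaction energy in electronic energy between the separate, relaxed molecules of the two sides at B3LYP-D3(BJ)/def2-SVP in the gas phase. Beside it we write a -63.3 kcal/mol reaction energy in electronic energy between the separate, relaxed molecules of the two sides at B3LYP-D3(BJ)/6-31G(d)//B3LYP-D3(BJ)/def2-SVP in the gas phase, and then a -54.0 kcal/mol reaction energy in electronic energy between the separate, relaxed molecules of the two sides at B3LYP-D3(BJ)/def2-TZVP//B3LYP-D3(BJ)/def2-SVP in the gas phase. The last entry in this column is a -60.4 kcal/mol reaction energy in electronic energy between the separate, relaxed molecules of the two sides at M06-2X/6-311+G(d,p)//B3LYP-D3(BJ)/def2-SVP in the gas phase.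

Back to the barrier, with each level set against the reference in turn. With B3LYP-D3(BJ)/def2-SVP as the reference, B3LYP-D3(BJ)/6-31G(d)//B3LYP-D3(BJ)/def2-SVP moves the barrier, counted from the separated molecules, by no more than 0.9 kcal/mol, in electronic energy in the gas phase: the two values count as about the same. Taking the next basis set, with B3LYP-D3(BJ)/def2-SVP as the reference, B3LYP-D3(BJ)/def2-TZVP//B3LYP-D3(BJ)/def2-SVP gives a barrier, counted from the separated molecules, that is 3.5 kcal/mol higher, in electronic energy in the gas phase. And for the last entry, with B3LYP-D3(BJ)/def2-SVP as the reference, M06-2X/6-311+G(d,p)//B3LYP-D3(BJ)/def2-SVP gives a barrier, counted from the separated molecules, that is 3.0 kcal/mol higher, in electronic energy in the gas phase.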